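`C[Si](C)(C)O[C:7]1=[CH:3][CH2:8][N:9]=[N:2][C@H:4]1C`

A: The ring carries a trimethylsiloxy group on C7 and a methyl group on its neighbour C4; C7 is double-bonded to C3, C8 is a methylene joined to N9, and N9 is double-bonded to N2. Drawn in full: `C[Si](C)(C)O[C:7]1=[CH:3][CH2:8][N:9]=[N:2][C@H:4]1C>>C[Si](C)(C)O/[C:7](=[CH:4]\C)[CH:3]=[CH2:8].[N:2]#[N:9]`.

B: Which bonds go?

A: C4-N2 breaks and C8-N9 breaks. N2 and N9 leave as `N#N`, and the carbon chain remains as `C=C/C(=C/C)O[Si](C)(C)C`. The step drawn here, read from left to right, is a retro-Diels-Alder loss of dinitrogen from a 3,6-dihydropyridazine to a diene.

B: What would one predict from the structures alone?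

A: The forecaster reasoned that the siloxy group on C7 would stabilise the developing diene and loosen the adjacent C4-N2 bond. The methyl group on C4 should add some stabilisation to the forming double bond. The forecaster argued that dinitrogen would be an exceptionally good leaving fragment, and that the barrier would stay below that for expelling an alkene. A new nitrogen-nitrogen triple bond and a conjugated diene, paid for with two carbon-nitrogen single bonds, should make the step strongly downhill.

B: How high is the climb, then?

A: Energies are given in electronic energy at ωB97M-V/def2-TZVP//B3LYP-D3(BJ)/def2-SVP in the gas phase, unless something else is named, and a barrier is counted from the reactant at its lowest located minimum. The calculation gives a barrier in electronic energy above the reactant at its lowest located minimum at ωB97M-V/def2-TZVP//B3LYP-D3(BJ)/def2-SVP in the gas phase that comes to 12.6 kcal/mol. The blind forecast of 27.0 kcal/mol for the barrier in electronic energy above the reactant at its lowest located minimum at ωB97M-V/def2-TZVP//B3LYP-D3(BJ)/def2-SVP in the gas phase lies 14.4 kcal/mol over the calculated value.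

B: Is there another place to count from?

A: The minimum at the reactant end of the path is a starting point of its own, and it carries a barrier in electronic energy above the minimum at the reactant end of the path at ωB97M-V/def2-TZVP//B3LYP-D3(BJ)/def2-SVP in the gas phase that comes to 12.6 kcal/mol.

B: Now keep the geometries and change the method.

A: With the saddle point and the minima on both sides kept as optimised at B3LYP-D3(BJ)/def2-SVP, the barrier in electronic energy above the reactant at its lowest located minimum in the gas phase comes to 9.2 kcal/mol at B3LYP-D3(BJ)/def2-SVP, 8.0 kcal/mol at B3LYP-D3(BJ)/6-31G(d), 11.6 kcal/mol at M06-2X/6-311+G(d,p), 11.8 kcal/mol at M06-2X/6-31G(d) and 12.6 kcal/mol at ωB97M-V/def2-TZVP.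

B: And each shift against the level of the geometry?

A: For the first comparison, going from B3LYP-D3(BJ)/def2-SVP to B3LYP-D3(BJ)/6-31G(d)//B3LYP-D3(BJ)/def2-SVP, in electronic energy in the gas phase, lowers the barrier, counted from the reactant at its lowest located minimum, by 1.2 kcal/mol. Next, going from B3LYP-D3(BJ)/def2-SVP to M06-2X/6-311+G(d,p)//B3LYP-D3(BJ)/def2-SVP, in electronic energy in the gas phase, raises the barrier, counted from the reactant at its lowest located minimum, by 2.4 kcal/mol. Then, going from B3LYP-D3(BJ)/def2-SVP to M06-2X/6-31G(d)//B3LYP-D3(BJ)/def2-SVP, in electronic energy in the gas phase, raises the barrier, counted from the reactant at its lowest located minimum, by 2.6 kcal/mol.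

B: Last, a continuum around the molecule?

A: Three shifts remain. To begin, going from the gas phase to a conductor-like polarizable continuum model of toluene at B3LYP-D3(BJ)/def2-SVP, in electronic energy, moves the barrier, counted from the reactant at its lowest located minimum, by 0.8 kcal/mol, which counts as about the same. Next, going from the gas phase to a conductor-like polarizable continuum model of acetonitrile at B3LYP-D3(BJ)/def2-SVP, in electronic energy, raises the barrier, counted from the reactant at its lowest located minimum, by 1.5 kcal/mol. Then, going from the gas phase to the SMD (solvation model based on density) continuum model of acetonitrile at B3LYP-D3(BJ)/def2-SVP, in electronic energy, raises the barrier, counted from the reactant at its lowest located minimum, by 1.9 kcal/mol.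

B: Where does the step lead?

A: The path ends with a reaction energy of -36.1 kcal/mol in electronic energy between the minima at the two ends of the path at ωB97M-V/def2-TZVP//B3LYP-D3(BJ)/def2-SVP in the gas phase. The same path shows a reaction energy of -32.0 kcal/mol in electronic energy between the minima at the two ends of the path at B3LYP-D3(BJ)/def2-SVP in the gas phase. The two sides also have a reaction energy of -36.7 kcal/mol in electronic energy between the separate, relaxed molecules of the two sides at ωB97M-V/def2-TZVP//B3LYP-D3(BJ)/def2-SVP in the gas phase. The blind forecast of -46.0 kcal/mol for the reaction energy in electronic energy between the separate, relaxed molecules of the two sides at ωB97M-V/def2-TZVP//B3LYP-D3(BJ)/def2-SVP in the gas phase lies 9.3 kcal/mol under the calculated value.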